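How high is the barrier of this step, and how far does the number differ between three levels of theory applied to the same structures?

The ring in which the bonds change holds six reacting atoms at the saddle point of `o1[cH:1][cH:4][cH:2][cH:3]1.N#C/[CH:8]=[CH:7]/C(F)(F)F>>N#C[C@H:8]1[C@@H:1]2O[C@@H:3]([CH:2]=[CH:4]2)[C@@H:7]1C(F)(F)F`. As drawn, from left to right, this step is a Diels-Alder reaction.

Reading the structures comes next. The diene `o1[cH:1][cH:4][cH:2][cH:3]1` offers its four carbons C1, C4, C2 and C3, with the oxygen atom joining C1 to C3. The dienophile `N#C/[CH:8]=[CH:7]/C(F)(F)F` offers C8, which bears the cyano group, and C7, which bears the trifluoromethyl group. C1-C8 forms and C3-C7 forms, so two new bonds link the two molecules. In the product the oxygen atom bridges C1 and C3. C1-C4 and C2-C3 each drop to a single bond, C4-C2 rises to a double bond, and C8-C7 drops to a single bond. The transition state is endo, with the cyano group as the reference group.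

The saddle point and the minima on both sides were optimised at B3LYP-D3(BJ)/def2-SVP in the gas phase; the other two levels are single points on those geometries. What barrier does the geometry's own level give? What do the two single-point levels give for this saddle point? What reaction energy goes with each level? And how large is the shift against the geometry's own level?

Barriers are counted from the separated molecules; unless something else is named they are given in electronic energy, in the gas phase, at B3LYP-D3(BJ)/def2-SVP. The step faces a barrier in electronic energy above the separated molecules at B3LYP-D3(BJ)/def2-SVP in the gas phase that comes to 12.0 kcal/mol. With the basis set exchanged, a single point yields a barrier in electronic energy above the separated molecules at B3LYP-D3(BJ)/6-31G(d)//B3LYP-D3(BJ)/def2-SVP in the gas phase that comes to 11.0 kcal/mol. With both functional and basis set exchanged, the remaining single point yields a barrier in electronic energy above the separated molecules at PBE0-D3(BJ)/def2-TZVP//B3LYP-D3(BJ)/def2-SVP in the gas phase that comes to 11.6 kcal/mol.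

Now the reaction energies. For the step as drawn, the calculation has a reaction energy of -12.7 kcal/mol in electronic energy between the separate, relaxed molecules of the two sides at B3LYP-D3(BJ)/def2-SVP in the gas phase. The single point with the basis set exchanged yields a reaction energy of -14.8 kcal/mol in electronic energy between the separate, relaxed molecules of the two sides at B3LYP-D3(BJ)/6-31G(d)//B3LYP-D3(BJ)/def2-SVP in the gas phase. The single point with functional and basis set exchanged yields a reaction energy of -18.1 kcal/mol in electronic energy between the separate, relaxed molecules of the two sides at PBE0-D3(BJ)/def2-TZVP//B3LYP-D3(BJ)/def2-SVP in the gas phase.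

The shift of the barrier is the last question to answer. Set against B3LYP-D3(BJ)/def2-SVP, PBE0-D3(BJ)/def2-TZVP//B3LYP-D3(BJ)/def2-SVP moves the barrier, counted from the separated molecules, by 0.5 kcal/mol, which counts as about the same, both in electronic energy in the gas phase.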